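`CO[C:5]1=[C:1](C(F)(F)F)[CH2:9][C:4](=O)[O:7][CH2:8]1>>CO[C:5]([C:1](C(F)(F)F)=[CH2:9])=[CH2:8].O=[C:4]=[O:7]`

`CO[C:5]1=[C:1](O[Si](C)(C)C)[CH2:9][C:4](=O)[O:7][CH2:8]1>>CO[C:5]([C:1](O[Si](C)(C)C)=[CH2:9])=[CH2:8].O=[C:4]=[O:7]`

Read from left to right, both reactions drawn here are of one class: each is a retro-hetero-Diels-Alder loss of carbon dioxide from a 3,6-dihydro-2-pyranone to a diene.

What stays the same in the trifluoromethyl member and the trimethylsiloxy member is the ring: each reactant is a six-membered cyclic ester with one ring oxygen and one carbon-carbon double bond. In both, the ring runs through C5, C1, C9, C4, O7 and C8 and closes back on C5; the double bond is C1-C5, a methoxy group stands on C5, and C4 is the carbonyl carbon. Two bonds break, C9-C4 and C8-O7, and no bond forms between atoms that were apart. C9-C1 and C5-C8 each rise to a double bond, C1-C5 drops to a single bond, and O7-C4 rises to a double bond. The one group that is changed stands on C1: a trifluoromethyl group in the trifluoromethyl member, and a trimethylsiloxy group, bound through its oxygen, in the trimethylsiloxy member. C1 lies on neither breaking bond; it is bonded to C9, which lies on one of them. The products are carbon dioxide, which takes C4 and O7, and an open-chain diene built on C9, C1, C5 and C8.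

The numbers compared are electronic energies in the gas phase; gaps of 1.0 kcal/mol or less are left uncalled; the two barriers have one kind of zero: the reactant at its lowest located minimum; each structure is the one optimised at B3LYP-D3(BJ)/def2-SVP, whatever the level of its energy.

At B3LYP-D3(BJ)/def2-SVP the calculation gives 43.0 kcal/mol for the trifluoromethyl member and 30.8 kcal/mol for the trimethylsiloxy member; the gap is 12.2 kcal/mol, and the lower barrier is the trimethylsiloxy member's.

The barriers at ωB97M-V/def2-TZVP are 49.7 kcal/mol for the trifluoromethyl member and 36.6 kcal/mol for the trimethylsiloxy member; the trimethylsiloxy member's is the lower by 13.1 kcal/mol.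

Set against B3LYP-D3(BJ)/def2-SVP, ωB97M-V/def2-TZVP moves the trifluoromethyl member's barrier by +6.7 kcal/mol and the trimethylsiloxy member's by +5.8 kcal/mol; the gap, the trimethylsiloxy member's barrier less the trifluoromethyl member's, goes from -12.2 kcal/mol to -13.1 kcal/mol: a move of 0.9 kcal/mol.

Across 387 counted pairs of 306 reactions in this class, the median size of a barrier's move is 5.7 kcal/mol, that of a gap's move 0.6 kcal/mol; 1.3 kcal/mol or less holds for eight of ten gaps; counted over the 267 pairs whose gap is called at B3LYP-D3(BJ)/def2-SVP: the same order at ωB97M-V/def2-TZVP in 226, the other order in none, too close to call in 41; the count holds this pair too.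

Turning to a further pair of the class, the gap at ωB97M-V/def2-TZVP is usually found within 1.3 kcal/mol of the gap at B3LYP-D3(BJ)/def2-SVP; against a gap's 0.6 kcal/mol, a barrier's own median move is 5.7 kcal/mol: twice as much or more; how true either level is lies outside these numbers.

Here the gap moves by 0.9 kcal/mol and so lies within the 1.3 kcal/mol that eight of ten keep; the trimethylsiloxy member has the lower barrier at B3LYP-D3(BJ)/def2-SVP and at ωB97M-V/def2-TZVP alike: the order holds.

How often such an estimate holds was counted on some computed cases of the class; for further cases it may hold less often.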